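Look at the bonds that have to be made and broken in this reaction: `CCc1cccc([C:5]#[N+:6][S-:4])c1.CO[CH:9]=[CH2:2]>>CCc1cccc([C:5]2=[N:6][S:4][C@@H:9](OC)[CH2:2]2)c1`. The step drawn here, read from left to right, is a 1,3-dipolar cycloaddition of a nitrile sulfide to an alkene.

Which bonds do you have to draw new? Two of them: C5-C2 and S4-C9. Does any bond break outright? None does, as drawn; two bonds change order. C2-C9 drops to a single bond, and C5-N6, drawn triple on the left, is drawn double on the right.

What are you starting from? One partner is `CCc1cccc([C:5]#[N+:6][S-:4])c1`. Its C5 is bonded to a benzene ring and, through the triple bond, to N6, and N6 is bonded to S4. You will see a formal plus charge on N6 and a formal minus charge on S4. The benzene ring has an ethyl group meta to C5.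

The other partner is `[CH2:2]=[CH:9]OC`, methyl vinyl ether. Its alkene carbons are C9, with the methoxy group and one hydrogen, and C2, a methylene end.

Which end goes to which? In the drawing, S4 bonds to the methoxy-bearing C9, and C5 bonds to the methylene carbon C2. Now read the product, `CCc1cccc([C:5]2=[N:6][S:4][C@@H:9](OC)[CH2:2]2)c1`: a five-membered ring runs C5, N6, S4, C9, C2, with no formal charges. What does C9 carry now? It has S4, C2, the methoxy group and one hydrogen, and it is drawn as a stereocentre.

One level serves throughout, B3LYP-D3(BJ)/def2-SVP, and the energies are electronic; the structures are the gas-phase ones throughout, and a solvent model is laid on them in single-point calculations; each barrier stands above the separated molecules. This step's barrier stands at 4.1 kcal/mol in the gas phase and at 5.8 kcal/mol in a conductor-like polarizable continuum model of acetonitrile: the change of medium shifts the barrier by +1.7 kcal/mol. In the class as counted, 570 steps, the same change of medium shifts the barrier by +2.6 kcal/mol in the median, and by +1.7 kcal/mol to +4.4 kcal/mol in eight of ten; this step belongs to those counted and lies at the lower edge of that span. Turning to a further step of this class, to get the barrier in the conductor-like model of acetonitrile, add 2.6 kcal/mol to the one in the gas phase, the margin being 1.8 kcal/mol (so far does the span reach from its median); no error of a continuum model is in that margin, only the spread of the shift; more than half of the median shift is margin here (1.8 kcal/mol of 2.6 kcal/mol): the direction carries to a further step, the size much less so. Taking this step as the case, 4.1 kcal/mol plus 2.6 kcal/mol is 6.7 kcal/mol, beside 5.8 kcal/mol computed in the conductor-like model of acetonitrile, and that leaves 0.9 kcal/mol, inside the margin; had nothing been added, 1.7 kcal/mol would lie between the two.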